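Two bonds are at stake in `C(#CCCC#Cc1cc2ccccc2[n:9]c1)c1cc2ccccc2nc1.Fc1ccc([CH2:7][Br:2])cc1>>c1cccc2[n+:9]([CH2:7]c3ccc(F)cc3)cc(C#CCCC#Cc3cnc4c(c3)cccc4)cc21.[Br-:2]`: N9-C7 forms and C7-Br2 breaks. In kind, the step is an SN2 attack on an alkyl halide by the ring nitrogen of a pyridine-type ring. What can be read off the drawing, with no number to hand? The substrate is the same at both ends as drawn, and the labels single out one ring nitrogen as N9. That nitrogen belongs to a pair of fused six-membered rings. One neighbour of N9 is a ring-fusion carbon, the other a ring carbon bearing hydrogen, and the triple bond hangs on the next ring atom beyond that. C7 is a methylene carbon bearing Br2 and a benzene ring, with fluorine on the ring carbon opposite. In the product N9 carries C7 and a formal positive charge, and Br2 stands apart as bromide.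

A careful reader now asks for the geometry. How far is C7 from each of its two partners in each picture? The reactant has C7-Br2 at 1.96 Å in the path's first minimum. The saddle point has lengths of 1.96 Å for N9-C7 and 2.62 Å for C7-Br2 at the transition state, and the product has an N9-C7 distance of 1.51 Å at the product end of the path. How close to a straight line do the three reacting atoms come at the saddle point? The calculation gives an angle N9-C7-Br2 of 159° at the transition state.

Distances alone leave the bonding open, and a convention has to be named. GFN2-xTB supplied both the charges and the Wiberg bond orders. How much bonding do the two changing bonds carry in that same picture? The computed structure shows N9-C7 with a bond order of 0.38 at the transition state and C7-Br2 with a bond order of 0.41. Which partner is the giver of electrons, and which the receiver? The substrate has given up charge at the transition state, and the fluorobenzyl bromide has taken up charge at the saddle point.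

One thing remains to be known: how high is this step? The origin of structures and energies is the neural network potential OrbMol v2. Barriers count from the isolated molecules, in gas-phase electronic energy, if nothing else is said. For the step as drawn, the calculation finds a 20.1 kcal/mol barrier. The path began from one starting conformer. The potential was fitted to ωB97M-V with def2-TZVPD.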